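Here is our step on the board: `[Pd+:4](<-[OH:6][B-:3]([c:2]1ccc(cc1)F)(O)O)(<-[P:1](C)(C)C)[c:5]1c2C(=O)N(c3ccc(cc3)F)CCn2nc1COc1ccccc1>>[Pd:4](<-[P:1](C)(C)C)([c:2]1ccc(cc1)F)(<-[OH:6][B:3](O)O)[c:5]1c2C(=O)N(CCn2nc1COc1ccccc1)c1ccc(cc1)F`. We start at the fluorine on the aryl ring and walk in to C2, the ring carbon held by B3. B3 carries hydroxyl groups and O6, the drawing gives it a negative charge, and O6 leads us to the positively charged Pd4. The drawing leaves it out, but C2 bridges B3 and Pd4 from the start. Pd4 carries trimethylphosphine through P1, and C5 completes the set on the metal; it belongs to a pyrazole fused to a lactam ring, with a phenoxymethyl arm on the pyrazole and a fluorophenyl group on the amide nitrogen. What happens here is a transmetalation from a bound boronate. Pd4-C2 forms and C2-B3 breaks. OrbMol v2 (a neural network potential) gave both energies and geometries.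

The forecaster read Pd4 as a cationic square-planar centre with a weak contact to C2 opposite P1, and judged the ring of Pd4, O6, B3 and C2 already pre-organised. The main motion, in this view, was the fluoroaryl ring turning from a tilted, pi-like contact toward a true sigma bond as C2 slid from B3 to Pd4. The forecaster took the negative charge on the electron-rich borate to have weakened the C2-B3 bond already, while ring strain and the lost ion-pair attraction still had to be paid for, and this pointed to a modest barrier. In the gas phase, the collapse of internal charge separation seemed to drive the step strongly downhill as boron turned neutral and trigonal and a strong palladium-aryl bond formed, though the new aryl opposite the phosphine and the two carbons side by side on the metal seemed to offset part of the gain. So exothermic a step suggested a saddle early in boron terms, with Pd4-C2 already only slightly longer than in the product and C2-B3 only moderately stretched.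

Barriers start from the first minimum, in gas-phase electronic energy. We get a barrier of 8.6 kcal/mol. A single initial conformer underlies the barrier. On the barrier the forecaster said 10.0 kcal/mol, which is 1.4 kcal/mol too high. The step ends 9.0 kcal/mol below its start, which leaves a return barrier of 17.6 kcal/mol. For the end minus the start the forecast was -20.0 kcal/mol, 11.0 kcal/mol too low.

Now we turn to the geometry. At the top the four atoms on Pd4 pair off, C2 across from P1 and O6 across from C5. At the top Pd4-C2 comes to 2.16 Å; it is 2.32 Å at the outset and 2.03 Å at the finish. The guess of 2.20 Å for the forming bond at the saddle point came out 0.04 Å too long. At the outset C2-B3 is 1.66 Å, at the top 1.96 Å. The guess of 1.85 Å for the breaking bond at the saddle point was 0.11 Å too short. The potential aims to copy ωB97M-V with def2-TZVPD. At the top the sum of the three oxygen-boron-oxygen angles at B3 comes to 341°; it is 329° at the outset and 360° at the finish, and B3-O6 is 1.59 Å at the outset, 1.49 Å at the top and 1.41 Å at the finish. Pd4-P1 is 2.23 Å at the outset, 2.27 Å at the top and 2.36 Å at the finish, while at the top Pd4-C5 measures 1.97 Å; it is 1.97 Å at the outset and 1.96 Å at the finish. The angle P1-Pd4-C2 runs from 176° at the top to 178° at the finish. Just this step of the cycle was calculated.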